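`C/[CH:6]=[CH:3]/[CH+][C:2](C(F)(F)F)=[CH2:1]`

C1-C6 is the bond to be made in `C/[CH:6]=[CH:3]/[CH+][C:2](C(F)(F)F)=[CH2:1]>>C[C@H:6]1[CH2:1][C+:2](C(F)(F)F)C=[CH:3]1`, and C1-C2 and C3-C6 each drop to a single bond. As drawn, from left to right, this step is a 4 pi electrocyclic ring closure of a pentadienyl cation. The reactant is an open chain of five carbons with a methyl group at one end. Read along the chain, it runs from the methylene end C1, doubly bonded to C2, through an unlabelled methine carbon that bears the formal positive charge, to C3, doubly bonded to C6. C2 carries the trifluoromethyl group and no hydrogen. C3 carries one hydrogen. C6 carries one hydrogen and the methyl group. The C3-C6 double bond is drawn trans, with the methyl group on C6 and the charged carbon on C3 on opposite sides. The two chain ends that have to meet are C1, a methylene carbon with two hydrogens, and C6, a carbon with a methyl substituent. No atom enters or leaves, and every hydrogen stays on the carbon that holds it in the reactant, so reactant and product are isomers. The product holds a new five-membered ring, closed by C1-C6 and built from C1, C2, C3, C6 and the unlabelled carbon. In it, C6 is a stereocentre, drawn with one configuration, and C1 is a ring methylene. C2 now bears the formal positive charge beside its trifluoromethyl group, and C3 is doubly bonded to the unlabelled carbon. On geometries from B3LYP-D3(BJ)/def2-SVP throughout: electronic energies in the gas phase, with barriers from the reactant at its lowest located minimum. +0.1 kcal/mol: by so much this step's barrier moves from B3LYP-D3(BJ)/def2-SVP, 16.5 kcal/mol, to B3LYP-D3(BJ)/def2-TZVP, 16.6 kcal/mol. Among the 188 steps of its class computed alike the median move is 0.0 kcal/mol; between -0.8 kcal/mol and +0.4 kcal/mol lie eight of ten: this step lies inside that span. The class's median move, 0.0 kcal/mol, is small: what counts on a next step of this class computed alike is the allowance: the barrier at B3LYP-D3(BJ)/def2-SVP with the median added came within 0.8 kcal/mol of the barrier at B3LYP-D3(BJ)/def2-TZVP in eight of ten or more of these steps. This step's own sum, 16.5 kcal/mol, misses its barrier at B3LYP-D3(BJ)/def2-TZVP by 0.1 kcal/mol: within the allowance; with nothing added the two barriers lie 0.1 kcal/mol apart; this step is one of the 188 steps counted.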